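A first thought goes to the seven-membered ring on the left of this scheme: `O=[S:10]1(=O)[CH2:2][CH:1]=[CH:3][CH:6]=[C:5](c2ccoc2)[CH2:7]1>>O=[S:10]=O.c1cc([C:5](/[CH:6]=[CH:3]\[CH:1]=[CH2:2])=[CH2:7])co1`. As drawn, from left to right, this step is a cheletropic loss of sulfur dioxide from a 2,7-dihydrothiepine 1,1-dioxide to a hexa-1,3,5-triene whose middle double bond is cis along the chain. S10 is bonded to C2 and to C7, and C2-S10 and C7-S10 are the two bonds that break. C2 is a methylene carbon joined to the ring carbon C1, and C7 is a methylene carbon joined to C5, the carbon that bears the furan ring. On the product side C2 and C7 are both methylene ends of the triene, whose drawn double bonds are C2-C1, C3-C6 and C5-C7.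

The forecaster reasoned that both carbon-sulfur bonds would lengthen in one concerted motion. The forecaster pictured the electrons of those two bonds flowing into the ring to build the triene. The forecaster judged the seven-membered ring floppy enough to reach the twisted geometry of that motion. The diene in the ring should already lie close to the cis arrangement of the triene, and the forecaster expected the step to be easier than in the five-membered analogue. The substituents should decide how unevenly the two bonds stretch. The forecaster mistakenly reasoned that radical or anionic character arising at C7 would spread onto C5 and on into the furan ring, but C5 is the middle carbon of an allyl unit, and such character spreads to C6 and C1 instead. On the forecaster's premise, C7-S10 should be the more advanced bond at the transition state, and C2-S10 should trail it with the smaller stretch. The forecaster expected a conjugated triene and a stable small molecule on the product side to place the transition state centrally, with both bonds partly broken.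

Now the energies: what follows is electronic energy at ωB97M-V/def2-TZVP on geometries from B3LYP-D3(BJ)/def2-SVP in the gas phase wherever nothing else is named, with each barrier counted from the reactant at its lowest located minimum. The calculation finds a reaction energy of 23.0 kcal/mol in electronic energy between the separate, relaxed molecules of the two sides at ωB97M-V/def2-TZVP//B3LYP-D3(BJ)/def2-SVP in the gas phase. The climb itself comes out as a barrier of 37.3 kcal/mol in electronic energy above the reactant at its lowest located minimum at ωB97M-V/def2-TZVP//B3LYP-D3(BJ)/def2-SVP in the gas phase. The blind forecast of 27.0 kcal/mol for the barrier in electronic energy above the reactant at its lowest located minimum at ωB97M-V/def2-TZVP//B3LYP-D3(BJ)/def2-SVP in the gas phase lies 10.3 kcal/mol under the calculated value.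

The two carbon-sulfur bonds start with a C2-S10 distance of 1.85 Å at the reactant end of the path and a C7-S10 distance of 1.83 Å. The optimised structure has a C2-S10 distance of 2.55 Å at the transition state. The forecast of 2.32 Å for C2-S10 is 0.23 Å shorter than the calculated value. The same structure has a C7-S10 distance of 2.12 Å. The forecast of 2.52 Å for C7-S10 is 0.40 Å longer than the calculated value.

For the state of the bonds, by bond order is meant the Wiberg bond order in the IAO basis, by charge the IAO charge, at B3LYP-D3(BJ)/def2-SVP. The two breaking bonds stand at C2-S10 with a bond order of 0.18 at the transition state and C7-S10 with a bond order of 0.44. Along the carbon chain stand C2-C1 with a bond order of 1.61, C3-C6 with a bond order of 1.56 and C5-C7 with a bond order of 1.32. Its remaining two bonds are C1-C3 with a bond order of 1.28 and C6-C5 with a bond order of 1.28. C2-S10 has covered 75% of the way to its product bond order, and C7-S10 has covered 44% of the way to its product bond order. The blind forecast that C7-S10 would be the more advanced bond does not hold. The two breaking bonds have made 60% of their change in bond order on average, with a synchronicity of 0.74 at the transition state. Along the path the bonds change in one stage, and along the path C2-S10 changes before C7-S10. The blind forecast that the transition state would be central holds: this is a central transition state.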